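In `Br[C:9]#[CH:7].Cl[B:3](Cl)[Cl:8]>>Cl[B:3](Cl)/[CH:7]=[C:9](/Br)[Cl:8]`, bromine sits on C9 and hydrogen on C7 of the terminal alkyne `[CH:7]#[C:9]Br`, and C7-C9 is drawn as a triple bond. The other reactant, `Cl[B:3](Cl)[Cl:8]`, is boron trichloride, in which B3 carries three chlorines, one of them labelled Cl8. As drawn, from left to right, this step is a haloboration of an alkyne, boron and the halogen adding to one side over four centres. The bond C7-B3 forms at the carbon bearing hydrogen, and the bond C9-Cl8 forms at the carbon bearing bromine. B3-Cl8 breaks, and Cl8 passes from boron to carbon. C7-C9 drops to a double bond. The product `Cl[B:3](Cl)/[CH:7]=[C:9](\[Cl:8])Br` is an alkene in which C7 carries hydrogen and the boron with its two remaining chlorines, while C9 carries bromine and chlorine. All barriers rest on electronic energies from B3LYP-D3(BJ)/def2-SVP; the structures are the gas-phase ones throughout, and a solvent model is laid on them in single-point calculations; each barrier stands above the separated molecules. For this step the calculation gives a barrier of 13.3 kcal/mol in the gas phase and of 7.7 kcal/mol in a conductor-like polarizable continuum model of acetonitrile, a shift of -5.6 kcal/mol with the change of medium. With 56 steps of this class counted, the same change of medium shifts the barrier by -3.3 kcal/mol in the median, and by -5.6 kcal/mol to -1.0 kcal/mol in eight of ten; this step, itself counted, lies at the lower edge of that span. When a further step of the class is taken up, its barrier in the gas phase less 3.3 kcal/mol stands for the one in the conductor-like model of acetonitrile, the margin being 2.3 kcal/mol (so far does the span reach from its median); the margin tells how well the one medium's barrier can stand in for the other's, nothing on the continuum model's accuracy; with 2.3 kcal/mol of margin on 3.3 kcal/mol, eight cases of ten share the sign of the shift, while its size runs from -5.6 kcal/mol to -1.0 kcal/mol. This step's barrier by the rule is 13.3 kcal/mol less 3.3 kcal/mol, which is 10.0 kcal/mol; computed in the conductor-like model of acetonitrile, the barrier is 7.7 kcal/mol; the gap, 2.3 kcal/mol, lies inside the margin; without the 3.3 kcal/mol of the rule the gap is 5.6 kcal/mol.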